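Reading the drawing for the chloro member: the diene `C=C(C)/C=C/Cl` meets the alkyne `CC#CC#N`, and the labelled step is `C[C:9](=[CH2:3])/[CH:1]=[CH:8]/Cl.C[C:7]#[C:4]C#N>>C[C:9]1=[CH:1][C@@H:8](Cl)[C:7](C)=[C:4](C#N)[CH2:3]1`. On the diene, C3 is a bare methylene end, C9 next to it carries a methyl group, C1 carries only hydrogen, and C8 at the other end carries the chlorine. On the alkyne, C7 carries a methyl group and C4 carries the cyano group. C3-C4 and C8-C7 are the two bonds that form, and the product `C[C:9]1=[CH:1][C@@H:8](Cl)[C:7](C)=[C:4](C#N)[CH2:3]1` holds a six-membered ring. In that ring C3-C9 drops to a single bond, C1-C8 drops to a single bond, and C9-C1 rises to a double bond. C4-C7 is drawn as a double bond in the product.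

The second member, `[CH2:3]=[C:9](C)/[CH:1]=[CH:8]/OC(C)=O`, has an acetoxy group on C8 in place of the chlorine, bound through its oxygen, and it meets the same alkyne. The change sits directly on C8, an atom that gains a bond.

The forecaster reasoned that both groups would pull electrons through the sigma framework and give lone-pair density to the diene. It reasoned that the acetoxy oxygen would be the stronger pi donor. The forecaster thought that chlorine's lone pairs would overlap poorly with the carbon pi system. The forecaster reasoned that a higher-lying occupied pi level on the acetoxy diene would suit the low-lying empty level of the cyano alkyne better, and it expected a smaller electronic price there. The forecaster assumed the ester could rotate away from the methyl group on C7, and it judged that the size of the group would only trim the electronic ordering. The forecaster concluded that the acetoxy member would have the lower barrier, and it also guessed a size for that gap.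

Energy convention for these notes: unless something else is named, barriers are counted from the separated molecules and given in electronic energy, in the gas phase, at ωB97M-V/def2-TZVP//B3LYP-D3(BJ)/def2-SVP. On the ordering of the pair, the blind forecast that the acetoxy member would have the lower barrier holds: the barrier in electronic energy above the separated molecules at ωB97M-V/def2-TZVP//B3LYP-D3(BJ)/def2-SVP in the gas phase for the chloro member, 23.2 kcal/mol, is higher than that for the acetoxy member, 21.7 kcal/mol. The blind forecast of 1.5 kcal/mol for the gap by which the acetoxy member would lie below the other, both barriers taken in electronic energy above the separated molecules at ωB97M-V/def2-TZVP//B3LYP-D3(BJ)/def2-SVP in the gas phase, came out exactly right, which counts as a hit. Read from one member to the other, the barrier in electronic energy above the separated molecules at ωB97M-V/def2-TZVP//B3LYP-D3(BJ)/def2-SVP in the gas phase of the chloro member lies 1.5 kcal/mol above that of the acetoxy member.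

Now each transition state. The bond to ask about is C8-C7, which closes at the atom carrying the varied group, and C3-C4 sits at the other end of the diene. C8-C7 at the transition state of the chloro member, 2.32 Å, is longer than C3-C4, 2.27 Å. Next to that, C3-C4 at the transition state of the acetoxy member, 2.28 Å, and C8-C7, 2.30 Å, are about the same.

A note for reading progress along each bond: the bond orders are of Wiberg's kind, in the IAO basis, at B3LYP-D3(BJ)/def2-SVP. C3-C4 and C8-C7 are about equally far along at the transition state of the chloro member, and at the transition state of the acetoxy member, C3-C4 and C8-C7 are about equally far along. Setting the two side by side, the two members are about the same in the C3-C4 distance, the C8-C7 distance, the mean share of their change in bond order that the two forming bonds have made and the synchronicity, all at the transition state. As for the place on the path, the transition state is early in both members.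

Then the end of the step, with the ring closed: the reaction energy in electronic energy between the separate, relaxed molecules of the two sides at ωB97M-V/def2-TZVP//B3LYP-D3(BJ)/def2-SVP in the gas phase for the acetoxy member, -64.1 kcal/mol, and that for the chloro member, -64.7 kcal/mol, are about the same. Finally, the barrier in electronic energy above the separated molecules at B3LYP-D3(BJ)/def2-SVP in the gas phase for the chloro member, 17.4 kcal/mol, is higher than that for the acetoxy member, 16.2 kcal/mol.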